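The methyl member is drawn as `C/[N:6]=[N+:8](\C)[N-:2]C(=O)C(F)(F)F.C/[CH:4]=[CH:7]/C>>C[N:6]1[N:8](C)[N:2](C(=O)C(F)(F)F)[C@@H:7](C)[C@@H:4]1C`, and the methoxy member as `C/[N:6]=[N+:8](\C)[N-:2]C(=O)C(F)(F)F.CO/[CH:7]=[CH:4]/C>>CO[C@H:7]1[N:2](C(=O)C(F)(F)F)[N:8](C)[N:6](C)[C@@H:4]1C`. The two reactions shown share their class: either one, taken from left to right as drawn, is a 1,3-dipolar cycloaddition of an azimine to an alkene.

Both members have the same azimine on the left-hand side: a chain of three nitrogens, N6, N8 and N2, with a methyl group on N6, a methyl group on N8 and a trifluoroacetyl group on N2. The chain carries a positive formal charge on N8 and a negative one on N2. Beside the azimine stands an alkene with the double bond C4-C7, and C4 bears a methyl group in both members. The right-hand side of each member is a single molecule with a five-membered ring of three nitrogens and two carbons, running N6, N8, N2, C7, C4. Two bonds form: N6-C4 forms, joining the nitrogen N6 to the alkene carbon C4, and N2-C7 forms, joining the nitrogen N2 to the alkene carbon C7. Two double bonds are gone: N6-N8 drops to a single bond, and C4-C7 drops to a single bond. The formal charges on N8 and N2 are absent from the right-hand side. The one group that is changed stands on C7: a methyl group in the methyl member, a methoxy group in the methoxy member. On the left-hand side it sits directly on an atom whose bonds change, the alkene carbon C7. On the right-hand side it sits on that same atom, now a ring carbon bonded to N2 and C4.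

The structures of reactants and products were optimised once, at B3LYP-D3(BJ)/def2-SVP, and their harmonic frequencies come from that level too; one definition serves both members: right-hand side less left-hand side, taken between the separate, relaxed molecules of the two sides; a difference of 1.0 kcal/mol or less is too close to call; above that, the lower reaction energy is the more negative or less positive one; the four reaction energies are computed at B3LYP-D3(BJ)/def2-SVP for the gas phase; a molecule's zero-point-corrected energy takes in, beside the electronic energy, the energy that its harmonic vibrations keep at absolute zero. The methyl member's reaction energy in electronic energy amounts to -38.2 kcal/mol, the methoxy member's to -45.0 kcal/mol; the difference comes to 6.8 kcal/mol, and the lower value belongs to the methoxy member. The reaction energies in the zero-point-corrected energy are -33.5 kcal/mol (the methyl member) and -41.0 kcal/mol (the methoxy member); the methoxy member's reaction energy is the lower of the two, by 7.5 kcal/mol. On paper, the methoxy member's reaction forwards and the methyl member's backwards add up to an exchange, whose energy is the methoxy member's reaction energy less the methyl member's. The methyl member's reaction energy shifts by +4.7 kcal/mol between electronic energy and the zero-point-corrected energy; the methoxy member's shifts by +4.0 kcal/mol; that takes the difference from -6.8 kcal/mol to -7.5 kcal/mol: a change of 0.7 kcal/mol. Within the class (300 counted pairs from 222 reactions), a pair's difference changes by a median of 0.2 kcal/mol, against 4.7 kcal/mol for a reaction energy alone, both as sizes; in eight pairs out of ten the change is 0.4 kcal/mol or less; 235 pairs can be ranked in electronic energy, and in the zero-point-corrected energy the ranking is unchanged in 228, reversed in none and lost, as too close, in 7; this pair is one of the pairs counted for the class. If a pair is a new one of this class, no correction is applied: the difference in electronic energy is taken over in the zero-point-corrected energy, and eight times out of ten that misses by 0.4 kcal/mol or less; of the 235 ranked pairs the ranking survives in 228; one reaction energy alone shifts by 4.7 kcal/mol in the median, at least double the 0.2 kcal/mol of a difference; what is measured is the change of the kind of energy, not the error of the harmonic treatment. In this pair the difference changes by 0.7 kcal/mol, outside the rule's 0.4 kcal/mol; the ranking is the same both times: the methoxy member lies lower in electronic energy and in the zero-point-corrected energy.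

How often such an estimate holds was counted on some computed cases of the class; for further cases it may hold less often.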